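Which bonds change when this amine borane meets this imine, and what becomes of the barrier?

Start from the drawing and read off the groups at the reacting atoms: `[BH3-:6][NH3+:3].C[C:4](C)=[N:9]c1ccc(C#N)cc1>>[BH2:6][NH2:3].C[CH:4](C)[NH:9]c1ccc(C#N)cc1`.

As drawn, from left to right, this step is a transfer of two hydrogens from an amine borane to an imine.

The first molecule is ammonia borane. B6 and N3 are joined by a single bond, B6 carries three hydrogens and a formal negative charge, and N3 carries three hydrogens and a formal positive charge. Pick out one hydrogen at each end, named for the atom it starts on: H6 on B6 and H3 on N3. No carbon group sits on either atom.

The second molecule is the imine. C4 carries two methyl groups and a double bond to N9, and it has no hydrogen. N9 carries a six-membered benzene ring and also has no hydrogen as drawn. That ring bears a cyano group para to N9.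

Now the changes across the arrow. H6 stands on boron at the left and on carbon at the right: B6-H6 breaks and H6-C4 forms. H3 stands on N3 at the left and on N9 at the right: H3-N3 breaks and H3-N9 forms. That makes two bonds that form and two that break. C4-N9 drops to a single bond. B6 and N3 stay joined, drawn with one line on each side of the arrow, and their formal charges are gone.

What is new on the right is an amine: C4 now bears the former H6 along with its two methyl groups and N9, and N9 bears the former H3 along with the ring. The other product holds B6 and N3 with two hydrogens each.

In this class two molecules meet at the saddle point; level, geometries and harmonic frequencies: B3LYP-D3(BJ)/def2-SVP, gas phase; both barriers count from the separated molecules.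

Vibrations keep half a quantum each even at absolute zero: the zero-point energy; its change on the way to the saddle point goes into the barrier.

A correction of -0.9 kcal/mol leads from 6.2 kcal/mol in electronic energy to 5.3 kcal/mol with zero-point energy.

Four in five of 49 counted reactions of the class show a correction from -1.9 kcal/mol to -0.8 kcal/mol, median -1.3 kcal/mol.

A margin of 0.6 kcal/mol around the electronic barrier less 1.3 kcal/mol took in at least four in five of these reactions: keep it for a further reaction.

6.2 kcal/mol less 1.3 kcal/mol leaves 4.9 kcal/mol; computed: 5.3 kcal/mol; the gap, 0.4 kcal/mol, lies inside the margin. This step's electronic barrier is better taken from ωB97M-V/def2-TZVP, which on the same geometries gives 14.7 kcal/mol.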